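Notes to self on this one, starting from the reacting atoms. The reactant `CCC(=O)c1ccc(-[c:5]2[n:8][s:2][c:4](=O)[o:6]2)cc1` has a benzene ring on C5, and that ring carries a propanoyl group para to C5, so an ethyl ketone sits at the far end of the aryl group. C4 carries a carbonyl oxygen outside the ring and no carbon group. N8, S2 and O6 carry no substituents at all. The step as drawn: `CCC(=O)c1ccc(-[c:5]2[n:8][s:2][c:4](=O)[o:6]2)cc1>>CCC(=O)c1ccc([C:5]#[N+:8][S-:2])cc1.O=[C:4]=[O:6]`. The step drawn here, read from left to right, is a loss of carbon dioxide from a 1,3,4-oxathiazol-2-one to a nitrile sulfide.

The reactant is a single five-membered ring with the aryl group attached to it. Going round the ring: C5 is bonded to N8, N8 to S2, S2 to C4, C4 to O6, and O6 back to C5. So C4 sits between S2 and O6, and C5 sits between N8 and O6. Two bonds break, C5-O6 and S2-C4, and no new bond forms between separate atoms. Both breaking bonds are ring bonds and they share no atom, so cutting them opens the ring into two pieces. One piece holds C4, O6 and the carbonyl oxygen. The other holds C5, N8, S2 and the aryl group, with the nitrogen-sulfur link intact. What is new on the product side: C5-N8 is drawn as a triple bond, C4-O6 rises to a double bond, N8 bears a formal positive charge, and S2 is now a terminal atom with a formal negative charge. The ketone takes no part in the bond changes as drawn.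

Barriers from the reactant at its lowest located minimum, in electronic energy, in the gas phase, on geometries optimised at B3LYP-D3(BJ)/def2-SVP. This step's barrier reads 34.4 kcal/mol at B3LYP-D3(BJ)/def2-SVP and 42.4 kcal/mol at ωB97M-V/def2-TZVP, a move by +8.0 kcal/mol. Over 97 steps of the class, computed alike, that change has a median of +7.5 kcal/mol; its middle eight tenths run from +6.5 kcal/mol to +8.0 kcal/mol: this step lies at the upper edge of that span. What to allow for on a next step of this class computed alike: 1.0 kcal/mol around the barrier at B3LYP-D3(BJ)/def2-SVP with the class's median added, as in eight of ten or more of these steps. For this step the sum is 41.9 kcal/mol and the barrier at ωB97M-V/def2-TZVP 42.4 kcal/mol: 0.5 kcal/mol apart, within the allowance.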